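What does somebody see who has only the structures, `CO[C:7]([O:8][CH2:5][C:3](c1ccccc1)=[CH2:9])=[S:4]>>CO[C:7](=[O:8])[S:4][CH2:9][C:3](c1ccccc1)=[CH2:5]`? The first thought of the forecaster was that a carbon-sulfur double bond would be traded here for a carbon-oxygen double bond, and that this exchange should be strongly favourable.

The drawing itself settles the bookkeeping. The bond O8-C5 breaks and the bond S4-C9 forms, while C3 carries the phenyl group and C7 the methoxy group. As drawn, from left to right, this step is a concerted [3,3] rearrangement of an O-allylic thiono compound to the S-allylic thiolo compound.

What should a strongly favourable step imply for its transition state? The forecaster reasoned that it should sit on the reactant side and be early. The forecaster expected O8-C5 to be only moderately stretched there. The forecaster argued that the large radius of sulfur would allow a long forming bond, and that S4-C9 should stay clearly longer than O8-C5. The forecaster expected the phenyl group on C3 to ease the barrier slightly, and it reasoned that the methoxy group on C7 would help the cleavage of O8-C5. Each of these steps of reasoning would need a number to test it: a barrier, two lengths and a position.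

How high is the climb? Before any energy, the terms need fixing: what follows is free energy (low modes after Grimme, 1 atm) at ωB97M-V/def2-TZVP on geometries from B3LYP-D3(BJ)/def2-SVP in the gas phase wherever nothing else is named, with each barrier counted from the reactant at its lowest located minimum. A sceptic will want to see more than one method on the same structures. On the geometries optimised at B3LYP-D3(BJ)/def2-SVP, the saddle point's and those of the minima on both sides, the barrier in free energy (low modes after Grimme, 1 atm) above the reactant at its lowest located minimum in the gas phase comes to 25.1 kcal/mol at B3LYP-D3(BJ)/def2-SVP, 30.7 kcal/mol at M06-2X/6-311+G(d,p), 29.4 kcal/mol at ωB97X-D/6-311+G(d,p), 30.8 kcal/mol at ωB97X-D/def2-TZVP and 30.3 kcal/mol at ωB97M-V/def2-TZVP. The blind forecast of 24.0 kcal/mol for the barrier in free energy (low modes after Grimme, 1 atm) above the reactant at its lowest located minimum at ωB97M-V/def2-TZVP//B3LYP-D3(BJ)/def2-SVP in the gas phase lies 6.3 kcal/mol under the calculated value.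

Does the medium move that figure? Going from the gas phase to a conductor-like polarizable continuum model of acetonitrile at B3LYP-D3(BJ)/def2-SVP, in electronic energy, lowers the barrier, counted from the reactant at its lowest located minimum, by 2.4 kcal/mol. For the other medium, going from the gas phase to a conductor-like polarizable continuum model of toluene at B3LYP-D3(BJ)/def2-SVP, in electronic energy, lowers the barrier, counted from the reactant at its lowest located minimum, by 1.3 kcal/mol.

And what separates the two ends of the step? The calculation arrives at a -17.4 kcal/mol reaction energy in free energy (low modes after Grimme, 1 atm) between the separate, relaxed molecules of the two sides at ωB97M-V/def2-TZVP//B3LYP-D3(BJ)/def2-SVP in the gas phase.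

Next comes the geometry of the saddle point, where the six atoms of the ring lie in a chair. What has to be known about the forming bond is its distance there, and the finished bond provides the yardstick, with an S4-C9 distance of 1.84 Å at the product end of the path. The optimised saddle point has an S4-C9 distance of 2.60 Å at the transition state. The forecast of 2.55 Å for S4-C9 is 0.05 Å shorter than the calculated value and counts as a hit.

The breaking bond needs the same two figures, and it starts from an O8-C5 distance of 1.44 Å at the reactant end of the path. The saddle point then shows an O8-C5 distance of 1.90 Å at the transition state. On this second distance, the forecast of 2.05 Å for O8-C5 is 0.15 Å longer than the calculated value and counts as a hit.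

How much of each bond remains at the saddle point? The terms for that question come in here: by bond order is meant the Wiberg bond order in the IAO basis, by charge the IAO charge, at B3LYP-D3(BJ)/def2-SVP. The two bonds of the drawing stand at a bond order of 0.29 for S4-C9 at the transition state and a bond order of 0.42 for O8-C5. Around C7 the calculation has a bond order of 1.41 for C7-O8 and a bond order of 1.34 for S4-C7. Along the allyl unit the saddle point has a bond order of 1.31 for C5-C3 and a bond order of 1.52 for C3-C9.

What about the charges on the two atoms that part company? The reactant end has O8 with a charge of -0.30 e at the reactant end of the path, and the saddle point has O8 with a charge of -0.40 e at the transition state. For the other end of that bond, the reactant end has C5 with a charge of -0.05 e at the reactant end of the path, and the saddle point has C5 with a charge of -0.08 e at the transition state.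

Is anything found on the way between the two ends? The path runs in one stage.

How far has each bond come at the saddle point? S4-C9 has made 30% of its change in bond order at the transition state. O8-C5 has made 54% of its change in bond order. O8-C5 is further along than S4-C9 at the transition state. On average the two forming and breaking bonds stand at 42% of their change in bond order at the transition state, and the calculation adds a synchronicity of 0.72 at the transition state. That leaves the position of the transition state. The blind forecast that the transition state would be early does not hold: this is a central transition state.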